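Take the groups that sit on the reacting atoms, and keep the reaction as drawn in front of you: `Fc1ccc([N:9]=[N+:3]=[N-:5])cc1.COC[CH:7]=[CH2:4]>>COC[C@@H:7]1[N:9](c2ccc(F)cc2)[N:3]=[N:5][CH2:4]1`. The step drawn here, read from left to right, is a 1,3-dipolar cycloaddition of an azide to an alkene.

What sits on the azide? Its three nitrogens form a chain, N9, N3, N5, and N9 alone carries a substituent: a benzene ring with a fluorine at the position opposite. N5, at the open end of the chain, bears nothing else. As drawn, N3 carries a formal positive charge and N5 a formal negative one, and N9-N3 and N5-N3 are both double bonds.

And the alkene? Its double bond is C7-C4. C4 is a bare methylene end with two hydrogens. C7 carries one hydrogen and a methoxymethyl group: a carbon with two hydrogens, then an ether oxygen, then a methyl group. Neither the fluorine nor the ether oxygen is bonded to a reacting atom.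

Which atoms find new partners? Read the labels across the arrow. Two bonds form: N9-C7 joins the substituted nitrogen to the substituted carbon, and N5-C4 joins the end nitrogen to the methylene end. N9-N3 drops to a single bond, and so does C7-C4. N5-N3 is drawn as a double bond on both sides of the arrow. Does anything leave? No: every atom of both molecules stands in the one product, and the formal charges on N3 and N5 are gone.

What is new in the product? A ring runs through N9, N3, N5, C4 and C7. The fluorinated benzene ring stands on N9 of that ring, and the methoxymethyl group stands on C7, which is drawn with a defined configuration.

Counted from the separated molecules: electronic energies, gas phase, geometries from B3LYP-D3(BJ)/def2-SVP throughout. At B3LYP-D3(BJ)/def2-SVP this step's barrier is 11.0 kcal/mol, at B3LYP-D3(BJ)/def2-TZVP 15.3 kcal/mol: a move by +4.3 kcal/mol. Eight of ten of the 443 steps of its class computed alike show a move between +3.4 kcal/mol and +5.3 kcal/mol, with a median of +4.2 kcal/mol: this step lies inside that span. Add the class's median to a barrier at B3LYP-D3(BJ)/def2-SVP: in eight of ten or more of these steps the sum lay within 1.1 kcal/mol of the barrier at B3LYP-D3(BJ)/def2-TZVP; on a next step of the class allow for as much. For this step the sum is 15.2 kcal/mol and the barrier at B3LYP-D3(BJ)/def2-TZVP 15.3 kcal/mol: 0.1 kcal/mol apart, within the allowance.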